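`C[N:1](N[CH:7]=[O:4])[C:2]#N`

Notes to self on this one. C7 is a formyl carbon: it carries one hydrogen, a double bond to O4 and a single bond to a nitrogen that bears one hydrogen. That nitrogen is bonded to N1, and N1 carries a methyl group and the cyano group, attached through C2. So the reacting atoms sit at both ends of a nitrogen-nitrogen bond: N1 and C2 at one end, C7 and O4 at the other. The reaction as drawn: `C[N:1](N[CH:7]=[O:4])[C:2]#N>>C[N:1]1N[C@@H:7]1[O:4][C:2]#N`. What is called its class here: steps of two public data sets, computed anew, whose bonds form, break and change in order between the same elements and in the same pattern as this one's.

The reactant is an open-chain, neutral hydrazine, with a formyl group on one nitrogen and the methyl and cyano groups on the other. Four bonds change in this step. The cyano group changes partner: N1-C2 breaks and C2-O4 forms, which moves that group from nitrogen to oxygen. N1-C7 forms, joining the two ends of the hydrazine through the former formyl carbon, and C7-O4 drops to a single bond. At the saddle point the reacting atoms N1, C2, O4 and C7 form a ring of four atoms. The methyl group on N1, the hydrogen on the other nitrogen, the nitrogen-nitrogen bond and the triple bond at C2 are drawn the same on both sides.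

The product is a diaziridine carrying a cyanate: what is new is a three-membered ring of N1, the neighbouring nitrogen and C7. C7 now bears a hydrogen and O4, and O4 bears the cyano group.

On geometries from B3LYP-D3(BJ)/def2-SVP throughout: electronic energies in the gas phase, with barriers from the minimum at the reactant end of the path. The barrier of this step: 83.4 kcal/mol at B3LYP/def2-SVP; 82.8 kcal/mol at B3LYP-D3(BJ)/def2-SVP; the move, -0.6 kcal/mol. For that change the class's median is -0.3 kcal/mol over 96 steps computed alike; eight of ten lie between -1.0 kcal/mol and +0.2 kcal/mol; this step lies inside that span. Between B3LYP/def2-SVP and B3LYP-D3(BJ)/def2-SVP the class's median move is small, -0.3 kcal/mol: on a next step of this class computed alike it is the allowance that counts: 0.7 kcal/mol around the barrier at B3LYP/def2-SVP with the median added, as in eight of ten or more of these steps. On this step itself 83.4 kcal/mol with the median added gives 83.1 kcal/mol, 0.3 kcal/mol from the 82.8 kcal/mol at B3LYP-D3(BJ)/def2-SVP: within that allowance; without the median added the miss is 0.6 kcal/mol; this step is itself among the 96 steps counted.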